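I start at the reactant end of the path, with the two reactants as drawn. Here is the step: `C=C/[CH:7]=[N+:2](\C)[CH2-:8].CC[C:6]#[CH:1]>>C=C[C@H:7]1[N:2](C)[CH2:8][C:6](CC)=[CH:1]1`. The step drawn here, read from left to right, is a 1,3-dipolar cycloaddition of an azomethine ylide to an alkyne.

I take the ylide first. N2 carries the formal positive charge. It is joined to three carbons: C7 by a double bond, C8 by a single bond, and a methyl carbon by a single bond. C8 is a methylene end with the formal negative charge. C7 bears one hydrogen and a vinyl group.

Now the alkyne. C1 and C6 share the triple bond. C1 is the terminal carbon and bears one hydrogen. C6 bears the ethyl group.

Next I match the ends. The product joins C7 to C1 and C8 to C6. So two bonds form, C7-C1 and C8-C6. The product has a ring of five atoms: N2, C7, C1, C6, C8 in that order around it. The drawn C7-N2 double bond drops to a single bond. The C1-C6 triple bond drops to a double bond. So the double bond of the ring lies between C1 and C6, with the ethyl group on C6. The vinyl group stays on C7, and the methyl group stays on N2. In the product N2 and C8 are formally neutral.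

That settles the drawing. What the path does needs numbers, and I fix my terms for them now. What follows is electronic energy at B3LYP-D3(BJ)/def2-SVP in the gas phase wherever nothing else is named, with each barrier counted from the complex of the two partners. By bond order is meant the Wiberg bond order in the IAO basis.

Where does the transition state lie? The transition state comes at 30% of the stretch of the path in which the bonds change. I turn to C7 with C1 and to C8 with C6. Once 30% of the stretch of the path in which the bonds change lies behind, the electronic energy at B3LYP-D3(BJ)/def2-SVP in the gas phase has come to 5.2 kcal/mol above the complex of the two partners; C7-C1 measures 2.46 Å (bond order 0.21), C8-C6 measures 2.39 Å (0.24).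

How high is the climb? It comes out as a 5.2 kcal/mol barrier at B3LYP-D3(BJ)/def2-SVP in the gas phase, in electronic energy, above the complex of the two partners, alongside a 5.9 kcal/mol barrier at ωB97M-V/def2-TZVP//B3LYP-D3(BJ)/def2-SVP in the gas phase, in electronic energy, above the complex of the two partners.

How far have the two forming bonds come at the transition state? The two forming bonds have made 21% of their change in bond order at the transition state, on average: by that measure (under 40% early, over 60% late) it is early; where it lies on the way, in per cent of the stretch, is another measure. The path has a single stage.

Now I stay with the same atoms, C7 with C1 and C8 with C6. Once 100% of the stretch of the path in which the bonds change lies behind, the electronic energy at B3LYP-D3(BJ)/def2-SVP in the gas phase has come to 52.0 kcal/mol below the complex of the two partners; C7-C1 measures 1.63 Å (bond order 0.94), C8-C6 measures 1.55 Å (0.97). The point at 100% of that stretch is not the path's end: its energy stands 18.1 kcal/mol above the minimum at the product end of the path. The step carries a reaction energy of -70.1 kcal/mol at B3LYP-D3(BJ)/def2-SVP in the gas phase, in electronic energy, between the minima at the two ends of the path.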